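What happens, bond by bond, when the carbene in this reaction meets the alkene?

Let us start from what the drawing itself tells us: `F[C:5]F.c1cc([C:8]2=[CH:4]CCCC2)co1>>F[C:5]1(F)[C@H:4]2CCCC[C@@:8]12c1ccoc1`. C5 is the carbene carbon, and it carries two fluorine atoms and no other substituent. C4 and C8 are the two ends of the alkene. C4 carries one hydrogen and a ring methylene group. C8 carries no hydrogen: it bears a ring methylene group and a furan ring, joined through a furan carbon that is not next to the oxygen. The alkene is part of a six-membered ring, and the furan is a five-membered ring with one oxygen in it.

Comparing the two sides, C5-C4 forms and C5-C8 forms. C4-C8 drops to a single bond. The product holds a three-membered ring. Its corners are C4, C5 and C8, the two fluorines stay on C5, and the furan stays on C8. The older ring stays too, and it shares C4-C8 with the new one.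

As drawn, from left to right, this step is an addition of a singlet carbene to an alkene (cyclopropanation).

Two things stay open: where the transition state lies, and how the two new bonds divide the change between them. Before we walk the path, here are the ground rules. Here the level is B3LYP-D3(BJ)/def2-SVP in the gas phase, energies are told in electronic energy and a barrier is measured from the complex of the two partners, save where something else is named. The charges are IAO charges and the bond orders are of Wiberg's kind, in the IAO basis.

Now walk from the reactant end, and keep your eye on C5 and its distances to C4 and to C8. The point at 25% of the stretch of the path in which the bonds change has an electronic energy at B3LYP-D3(BJ)/def2-SVP in the gas phase of 1.5 kcal/mol above the complex of the two partners, with 2.08 Å for C5-C4 (bond order 0.38), 2.64 Å for C5-C8 (0.22).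

Where does the transition state lie? 26% of the stretch of the path in which the bonds change lies before the transition state. The climb to it comes to a barrier of 1.5 kcal/mol above the complex of the two partners, in electronic energy at B3LYP-D3(BJ)/def2-SVP in the gas phase. Beside that stands a barrier of 6.2 kcal/mol above the complex of the two partners, in electronic energy at ωB97M-V/def2-TZVP//B3LYP-D3(BJ)/def2-SVP in the gas phase.

How far have the forming bonds come at that point? Early or late is judged here by the bond orders: on average the two forming bonds have come 27% of their way at the transition state (early under 40%, late over 60%), which makes it early; the place on the way, in per cent of the stretch, is a second measure. At the transition state, C5-C4 is further along than C5-C8.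

Do C5-C4 and C5-C8 change together or one after the other? Along the path C5-C4 changes before C5-C8. C5-C4 has made half of its change by 34% of the stretch of the path in which the bonds change, and C5-C8 has made half of its change by 62% of that stretch. The path runs in two stages through a single transition state, with no minimum between them.

Now look at C5-C8 once more, with C5-C4 beside it. The point at 98% of the stretch of the path in which the bonds change has an electronic energy at B3LYP-D3(BJ)/def2-SVP in the gas phase of 29.6 kcal/mol below the complex of the two partners, with 1.47 Å for C5-C4 (bond order 0.98), 1.70 Å for C5-C8 (0.80). The path goes on beyond the point at 98% of that stretch: the energy there is still 14.3 kcal/mol above the minimum at the product end of the path. Computed for this step is a -43.9 kcal/mol reaction energy between the minima at the two ends of the path, in electronic energy at B3LYP-D3(BJ)/def2-SVP in the gas phase.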